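In `[H]/N=[CH:3]/[C@@H:2](C)[C@@H:6](C)[N:7](C)O>>C/[CH:2]=[CH:6]\C.[H]/N=[CH:3]/[N:7](C)O`, the bond N7-C3 has to form, C2-C3 and C6-N7 break, and C6-C2 rises to a double bond. The drawn reactant is an open chain. C3 is the carbon of the imine end and is joined to C2. C2 and C6 each carry a methyl group, and N7 carries a methyl group and a hydroxyl group. N7 is bonded to C6 on the left of the arrow and to C3 on the right. One molecule goes in and two come out: a four-carbon alkene built on C2 and C6, and a second molecule in which C3 and N7 are joined.

What structures do the energies refer to? The saddle point and the minima on both sides were optimised at B3LYP-D3(BJ)/def2-SVP in the gas phase. At that saddle point the reacting atoms C2, C3, N7 and C6 form a ring of four atoms.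

How high is the saddle point, and how far does that number differ from level to level? Energies are given in electronic energy at B3LYP-D3(BJ)/def2-SVP in the gas phase, unless something else is named, and a barrier is counted from the minimum at the reactant end of the path. The step carries a 64.6 kcal/mol barrier in electronic energy above the minimum at the reactant end of the path at B3LYP-D3(BJ)/def2-SVP in the gas phase.

What do the single points on those same structures give? The first single point gives the step a 65.8 kcal/mol barrier in electronic energy above the minimum at the reactant end of the path at B3LYP/def2-SVP//B3LYP-D3(BJ)/def2-SVP in the gas phase. The second gives a 69.0 kcal/mol barrier in electronic energy above the minimum at the reactant end of the path at M06-2X/def2-TZVP//B3LYP-D3(BJ)/def2-SVP in the gas phase. The third gives a 70.0 kcal/mol barrier in electronic energy above the minimum at the reactant end of the path at ωB97M-V/def2-TZVP//B3LYP-D3(BJ)/def2-SVP in the gas phase.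

And what separates the two ends of the path? For the step as a whole, the calculation has a reaction energy in electronic energy between the minima at the two ends of the path at B3LYP-D3(BJ)/def2-SVP in the gas phase that comes to 8.5 kcal/mol. Next comes a reaction energy in electronic energy between the minima at the two ends of the path at B3LYP/def2-SVP//B3LYP-D3(BJ)/def2-SVP in the gas phase that comes to 6.5 kcal/mol. Then there is a reaction energy in electronic energy between the minima at the two ends of the path at M06-2X/def2-TZVP//B3LYP-D3(BJ)/def2-SVP in the gas phase that comes to 11.5 kcal/mol. The last single point brings a reaction energy in electronic energy between the minima at the two ends of the path at ωB97M-V/def2-TZVP//B3LYP-D3(BJ)/def2-SVP in the gas phase that comes to 12.5 kcal/mol.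

Which way, and by how much, does each single point stand from the barrier at the level of the geometry? Set against B3LYP-D3(BJ)/def2-SVP, B3LYP/def2-SVP//B3LYP-D3(BJ)/def2-SVP raises the barrier, counted from the minimum at the reactant end of the path, by 1.2 kcal/mol, both in electronic energy in the gas phase. Next in line, set against B3LYP-D3(BJ)/def2-SVP, M06-2X/def2-TZVP//B3LYP-D3(BJ)/def2-SVP raises the barrier, counted from the minimum at the reactant end of the path, by 4.4 kcal/mol, both in electronic energy in the gas phase. Last in line, set against B3LYP-D3(BJ)/def2-SVP, ωB97M-V/def2-TZVP//B3LYP-D3(BJ)/def2-SVP raises the barrier, counted from the minimum at the reactant end of the path, by 5.4 kcal/mol, both in electronic energy in the gas phase.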